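`C[Si](C)(C)O[C:3]1=[CH:4][C@@H:8](C)[S:6](=O)(=O)[CH2:1]1>>C[Si](C)(C)O[C:3](/[CH:4]=[CH:8]/C)=[CH2:1].O=[S:6]=O`

`CCC[C:3]1=[CH:4][C@@H:8](C)[S:6](=O)(=O)[CH2:1]1>>CCC[C:3](/[CH:4]=[CH:8]/C)=[CH2:1].O=[S:6]=O`

As drawn, from left to right, either reaction is a cheletropic loss of sulfur dioxide from a 3-sulfolene to a diene.

The trimethylsiloxy member and the propyl member share one ring: a five-membered cyclic sulfone of four carbons and one sulfur atom, the sulfur bearing two oxo oxygens, with one carbon-carbon double bond and one methyl group on the ring. Labelled, the ring runs C3, C4, C8, S6, C1 and back to C3. C3 and C4 share the double bond, C8 is a stereocentre bearing the methyl group, and C1 is a methylene carbon. In both reactions, C8-S6 breaks and C1-S6 breaks, and S6 leaves with its two oxygens as sulfur dioxide. Among the carbons of the former ring, C8-C4 rises to a double bond, C3-C1 rises to a double bond, and C4-C3 drops to a single bond. The one group that is changed stands on C3: a trimethylsiloxy group, attached through oxygen, in the trimethylsiloxy member, and a propyl group, attached through carbon, in the propyl member. C3 holds no bond to sulfur; it stands next to C1, which loses its bond to S6. The other product is an open-chain diene: C1 is a terminal methylene, C3 carries the changed group, and C8 keeps the methyl group on a trans double bond to C4.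

Two barriers that lie 1.0 kcal/mol or less apart count as too close to call; no structure is optimised anew for either level: the geometries are those of B3LYP-D3(BJ)/def2-SVP; the numbers compared are electronic energies in the gas phase; a barrier means, for both members, the height above the reactant at its lowest located minimum.

For the trimethylsiloxy member the barrier at B3LYP/def2-SVP is 15.4 kcal/mol, for the propyl member it is 19.2 kcal/mol; between the two lies a gap of 3.8 kcal/mol, the trimethylsiloxy member being the lower.

At B3LYP-D3(BJ)/def2-SVP the barrier is 15.1 kcal/mol for the trimethylsiloxy member and 19.5 kcal/mol for the propyl member: the two lie 4.4 kcal/mol apart, and the trimethylsiloxy member has the lower barrier.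

From B3LYP/def2-SVP to B3LYP-D3(BJ)/def2-SVP the trimethylsiloxy member's barrier moves by -0.3 kcal/mol and the propyl member's by +0.3 kcal/mol; the gap between the two, counted as the propyl member's barrier less the trimethylsiloxy member's, changes from +3.8 kcal/mol to +4.4 kcal/mol, by 0.6 kcal/mol.

Over 438 counted pairs, made of 294 reactions of this class, a gap moves by 0.5 kcal/mol in the median where a barrier moves by 0.6 kcal/mol (sizes alone), and by 1.1 kcal/mol or less in eight pairs of ten; of the 287 pairs whose gap is called at B3LYP/def2-SVP, the order at B3LYP-D3(BJ)/def2-SVP is the same in 233, the reverse in none and too close to call in 54; this pair is among those counted.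

For a further pair of this class, what the gap is at B3LYP/def2-SVP serves as the estimate at B3LYP-D3(BJ)/def2-SVP, and eight of ten stay within 1.1 kcal/mol of that; against a gap's 0.5 kcal/mol, a barrier's own median move is 0.6 kcal/mol: more, but not twice as much; how true either level is lies outside these numbers.

This pair's own move of the gap, 0.6 kcal/mol, lies within the 1.1 kcal/mol that covers eight cases of ten; and the order stands: the lower barrier is the trimethylsiloxy member's at B3LYP/def2-SVP and at B3LYP-D3(BJ)/def2-SVP.

How often such an estimate holds was counted on some computed cases of the class; for further cases it may hold less often.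

On the same geometries the more reliable ωB97M-V/def2-TZVP gives barriers of 29.4 kcal/mol for the trimethylsiloxy member and 33.3 kcal/mol for the propyl member.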